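On seeing `c1c2n(ccc2cc(O)c1)C(=O)/[CH:5]=[CH:3]/c1ccccc1.[CH:6]1C[CH:4]=[CH:8][CH:1]=1.c1cccc(c1)Nc1c(c(=O)c1=O)Nc1ccccc1>>[C@@H:4]12C[C@H:6]([C@@H:5](C(n3c4ccc(O)cc4cc3)=O)[C@@H:3]2c2ccccc2)[CH:1]=[CH:8]1.c1c(cccc1)Nc1c(=O)c(c1Nc1ccccc1)=O` the forecaster reasoned that the cyclopentadiene would act as the four-carbon partner and the C5-C3 double bond of the substrate as the two-carbon partner. This is a Diels-Alder reaction of an unsaturated carbonyl compound with a squaramide beside it. As drawn, C3-C4 and C5-C6 form, C5-C3 drops to a single bond, C4-C8 and C1-C6 drop to single bonds, and C8-C1 becomes double. The diphenylsquaramide stands unchanged on the right.

The forecaster saw the structures, the changing bonds, the method and what was asked, but no number. The forecaster assumed that the two nitrogen-hydrogen groups of the diphenylsquaramide would engage the carbonyl oxygen of the substrate. The forecaster reasoned that this contact would lower the acceptor orbital of the alkene and polarise it further. The forecaster reasoned that the indole nitrogen would delocalise its lone pair mainly into the ring, so the carbonyl should be a better acceptor than in an ordinary amide. The forecaster reasoned that polarisation by the carbonyl would make C3 the electrophilic site, so the diene terminus C4 should attack it first. The forecaster expected C3-C4 to be clearly the shorter bond at the saddle point and C5-C6 to be the longer one. The forecaster thought that the phenyl group on C3 would oppose this somewhat, since its conjugation with the alkene should be lost as C3 pyramidalised. The forecaster therefore expected moderate asynchronicity. The forecaster judged that the phenyl group would also stabilise the alkene, which should raise the barrier relative to a simple acrylate. The forecaster reasoned that activation by the diphenylsquaramide should then take part of that barrier away again.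

Now the calculation. The energies and geometries were obtained with the neural network potential OrbMol v2. The potential was built to copy ωB97M-V/def2-TZVPD. A small network taught on similar steps at the potential's target DFT level corrected geometries and energies alike. Barriers are counted from the path's first minimum, as gas-phase electronic energy; at the start of the path the molecules form a single complex.

Height next. This step has a barrier that comes to 18.6 kcal/mol. The blind forecast of 15.0 kcal/mol for the barrier came out 3.6 kcal/mol too low. The overall step comes with an energy change of -20.4 kcal/mol from the first minimum to the last, where the products remain together as one complex. One arrangement and conformer of the partners was followed, and a lower one is not ruled out.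

Then the geometry. In the product the two new bonds sit at a C3-C4 distance of 1.57 Å at the end of the path and a C5-C6 distance of 1.57 Å at the path's product end. GFN2-xTB yielded the bond orders, of Wiberg's kind. At the transition state the alkene of the substrate shows a C5-C3 bond order of 1.40 at the saddle point. The diene carbons show a C4-C8 bond order of 1.42, a C8-C1 bond order of 1.41 and a C1-C6 bond order of 1.49.

Then the two forming bonds. At C3 the computation gives a C3-C4 bond order of 0.38 and a C3-C4 distance of 2.08 Å at the transition state. The guess of 2.10 Å for C3-C4 proved 0.02 Å too long. At C5 the same structure has a C5-C6 bond order of 0.25 and a C5-C6 distance of 2.32 Å at the transition state. The forecast of 2.50 Å for C5-C6 proved 0.18 Å too long. A hydrogen bond that is not drawn joins a hydrogen on nitrogen of the diphenylsquaramide to a carbonyl oxygen (two bonds from C5) at all three points. The carbonyl group on the alkene lies under the diene (endo), and the other approach is not told here.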